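The bonds that have to change carry their atom labels in the reaction `[H]/[N:3]=[C:9](N)\[C:1](C)=[C:6](\C)O>>C[C@:6]1(O)[C@@:1]2(C)[NH:3][C@@:9]12N`. A carbon-carbon bond forms, a carbon-nitrogen bond forms, a carbon-carbon double bond becomes a single bond and a carbon-nitrogen double bond becomes a single bond: this pattern the step shares with the other members of its class, steps that start from one molecule, all from a public data set, all recomputed at one level. The class takes in which changing bonds share an atom and leaves out all else in a structure; in size the members go up to 9 non-hydrogen atoms.

C6-C9 and C1-N3 are the bonds to be made, while C6-C1 and C9-N3 each drop to a single bond. The reactant `[H]/[N:3]=[C:9](N)\[C:1](C)=[C:6](\C)O` is a single open chain whose two double bonds are linked through the single bond between C1 and C9. At one end of the chain stands an amidine: C9 carries an amino group and is double-bonded to N3, and N3 carries one hydrogen. At the other end stands an enol: C6 carries a methyl group and a hydroxyl group. C1, the carbon in the middle of the chain, carries the second methyl group. At the saddle point C1, C6, C9 and N3 form a ring of four atoms. The product `C[C@:6]1(O)[C@@:1]2(C)[NH:3][C@@:9]12N` is a bicycle of two three-membered rings with C1 and C9 in common: one ring is made of the carbons C1, C6 and C9, and the other of C1, C9 and N3. In it C9 bears the amino group, C6 keeps its methyl and hydroxyl groups on four single bonds, and N3 is a ring nitrogen with its one hydrogen.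

In this class one molecule passes through the saddle point; level, geometries and harmonic frequencies: B3LYP-D3(BJ)/def2-SVP, gas phase; both barriers count from the minimum at the reactant end of the path. A barrier with zero-point energy is the electronic barrier plus the change in the energy that vibrations retain at absolute zero. In electronic energy the barrier is 99.9 kcal/mol, with zero-point energy 96.8 kcal/mol: this step's correction comes to -3.1 kcal/mol. 77 of this class's steps give a median correction of -1.9 kcal/mol; their middle four fifths span -2.8 kcal/mol to -0.5 kcal/mol; the step told here lies under that range. To estimate a further step of this class, take 1.9 kcal/mol off its electronic barrier and expect to be within 1.4 kcal/mol, as for at least four in five counted steps. Tried on this step: 99.9 kcal/mol with 1.9 kcal/mol taken off comes to 98.0 kcal/mol; the calculation gives 96.8 kcal/mol: 1.2 kcal/mol off, inside the margin; the margin is the greater distance from the median to an end of the range, so a step past the end nearer the median may still fall inside it.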